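Look at `C/[CH:8]=[NH+:7]\[CH2-:6].N[CH2:1]O>>C[CH2:8][NH:7][CH2:6][CH:1](N)O` and start with what sits on the reacting atoms: C8 carries a methyl group, and C1 carries an amino group and a hydroxyl group.
A carbon-carbon bond forms, a carbon-hydrogen bond forms, a carbon-hydrogen bond breaks and a carbon-nitrogen double bond becomes a single bond: this step and the other members of its class, steps that start from two molecules, taken from a public data set and computed anew, share this pattern of bonds.
The class takes in which changing bonds share an atom and leaves out all else in a structure; in size the members go up to 10 non-hydrogen atoms.
What are the two molecules? The first is a chain of C8, N7 and C6. C8, with its methyl group and one hydrogen, is double-bonded to N7, which bears one hydrogen and a formal positive charge. N7 is joined to C6, a methylene end with a formal negative charge. The second is aminomethanol: one carbon, C1, with the amino group, the hydroxyl group and two hydrogens, of which H1 is the one that reacts.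
Which bonds change? C1-C6 forms and joins the two molecules. C1-H1 breaks, and C8-H1 forms, which carries H1 to the far end of the chain. C8-N7 drops to a single bond.
What is new in the product? It is one open chain with both formal charges gone: C1 bears C6 in place of H1, and C8 bears two hydrogens, which makes an ethyl group on N7, now an amine nitrogen.
Geometries from B3LYP-D3(BJ)/def2-SVP; on them electronic energies in the gas phase, barriers from the separated molecules.
-1.4 kcal/mol: by so much this step's barrier moves from M06-2X/def2-TZVP, 38.4 kcal/mol, to ωB97M-V/def2-TZVP, 37.0 kcal/mol.
For that change the class's median is -1.2 kcal/mol over 78 steps computed alike; eight of ten lie between -1.8 kcal/mol and -0.5 kcal/mol; this step lies inside that span.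
The barrier at ωB97M-V/def2-TZVP of a next step computed alike is estimated by its barrier at M06-2X/def2-TZVP with the class's median added, give or take 0.7 kcal/mol: in the class itself that held for eight of ten or more of the steps.
Left as it stands, this step's 38.4 kcal/mol at M06-2X/def2-TZVP lies 1.4 kcal/mol from its barrier at ωB97M-V/def2-TZVP; once the median is added the distance is 0.2 kcal/mol (the sum: 37.2 kcal/mol): within the allowance.
This step is one of the 78 steps counted.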